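Bonds to make and break in `F[C:2](F)(F)[S@+:3]([CH2-:7])[CH2:9][CH3:5]>>F[C:2](F)(F)[S:3][CH3:7].[CH2:9]=[CH2:5]`: H5-C7 forms, H5-C5 breaks and C9-S3 breaks. The step drawn here, read from left to right, is an alpha',beta elimination of a free sulfonium ylide over five centres, the ylide carbon taking the beta hydrogen, giving an alkene and a sulfide. On the left stands one molecule, the ylide `[CH2-:7][S@+:3]([CH2:9][CH3:5])[C:2](F)(F)F`: S3 bears the formal positive charge and the methylene carbon C7 the formal negative one. S3 also carries a trifluoromethyl group, attached through C2, and an ethyl group, attached through C9, with C5 as its methyl end. The drawing marks S3 as a stereocentre. The five centres of the ring are C7, S3, C9, C5 and H5; C2 lies outside it. On the right stand two molecules, both free of formal charge. One is the sulfide `[CH3:7][S:3][C:2](F)(F)F`, methyl trifluoromethyl sulfide, where C7 is now a methyl carbon holding the former H5. The other is ethene, `[CH2:9]=[CH2:5]`, made of C9 and C5, and C5-C9 rises to a double bond. For both reaction energies the reactant side's energy is taken off the product side's: a difference between the separate, relaxed molecules of the two sides; the level is B3LYP-D3(BJ)/def2-SVP in the gas phase, for geometries and harmonic frequencies too; throughout this class one molecule becomes two. A correction of -1.9 kcal/mol leads from this step's reaction energy of -29.5 kcal/mol in electronic energy to -31.4 kcal/mol with zero-point energy. The correction is a change in zero-point energy, the energy that every vibration keeps even at absolute zero: two molecules made from one have fewer vibrations together than the one had. Leaving the class aside and counting all 8,144 computed steps in which one molecule becomes two, none larger than 24 non-hydrogen atoms, the corrections have their median at -3.8 kcal/mol; -5.0 kcal/mol to -2.4 kcal/mol holds four in five; without a class to go by, the estimate is the electronic reaction energy less 3.8 kcal/mol, give or take 1.4 kcal/mol. In this one class 50 steps are counted: median correction -1.2 kcal/mol, four fifths of them between -1.7 kcal/mol and -1.0 kcal/mol; this step's own correction lies under that range. The class's rule gives a further step's reaction energy with zero-point energy as its electronic reaction energy less 1.2 kcal/mol, give or take 0.5 kcal/mol, as far as that range reaches from the median; it is the correction's spread that the margin measures: how accurate the reaction energy is at this level is another matter. The coarser rule, worked on this step, gives -33.3 kcal/mol where the calculation has -31.4 kcal/mol: 1.9 kcal/mol apart, outside the coarser rule's margin of 1.4 kcal/mol. The class's rule on this step: -29.5 kcal/mol less 1.2 kcal/mol gives -30.7 kcal/mol, 0.7 kcal/mol from the computed -31.4 kcal/mol, outside the class's margin of 0.5 kcal/mol; on this step the class's rule is the closer of the two.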